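`c1csc([C:9]#[N+:2][O-:1])c1.C/[CH:3]=[CH:5]/Cl`

Five atoms make up the ring in which the bonds change: C9, N2 and O1 on one molecule, C3 and C5 on the other. The reaction as drawn is `c1csc([C:9]#[N+:2][O-:1])c1.C/[CH:3]=[CH:5]/Cl>>C[C@@H:3]1[C:9](c2cccs2)=[N:2][O:1][C@H:5]1Cl`.

As drawn, from left to right, this step is a 1,3-dipolar cycloaddition of a nitrile oxide to an alkene.

Who brings what to that ring? Partner A is `[O-:1][N+:2]#[C:9]c1cccs1`, which bears O1, N2 and C9, and partner B is `C/[CH:3]=[CH:5]/Cl`, which bears C3 and C5. C9 bears the thiophene ring, C3 a methyl group and C5 a chlorine atom.

Which bonds have to change? Two new bonds form, C9-C3 and O1-C5. C3-C5 drops to a single bond, and C9-N2 is drawn triple on the left and double on the right.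

Does anything stand between the two molecules and the ring, such as an intermediate? The path runs in one stage.

How long are the new bonds at the saddle point? The optimised structure has lengths of 2.17 Å for C9-C3 and 2.36 Å for O1-C5 at the transition state. The ring closes with C9-C3 at 1.52 Å at the product end of the path and O1-C5 at 1.40 Å.

Now the bond orders. Charges are IAO charges and bond orders are Wiberg bond orders in the IAO basis, at B3LYP-D3(BJ)/def2-SVP. How far has each new bond come? The bond order of C9-C3 at the transition state, 0.31, is larger than that of O1-C5, 0.21. Along the path O1-C5 lags behind C9-C3. The three remaining ring bonds show a C9-N2 bond order of 2.01 at the transition state, a C3-C5 bond order of 1.59 and an O1-N2 bond order of 1.41.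

Where between reactants and product does this point lie? The two forming bonds have made 27% of their change in bond order on average, and the transition state is early.

Which pair of frontier orbitals stands closer in energy? The gap from the HOMO of partner A to the LUMO of partner B at B3LYP-D3(BJ)/def2-SVP, 6.4 eV, is larger than the gap from the HOMO of partner B to the LUMO of partner A at B3LYP-D3(BJ)/def2-SVP, 5.0 eV.

How high is the climb to this saddle point? Unless something else is named, barriers are counted from the separated molecules and given in electronic energy, in the gas phase, at ωB97M-V/def2-TZVP//B3LYP-D3(BJ)/def2-SVP. The calculation gives a 15.2 kcal/mol barrier above the separated molecules, in electronic energy at ωB97M-V/def2-TZVP//B3LYP-D3(BJ)/def2-SVP in the gas phase.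

What does it cost to bend each partner into shape? The electronic distortion energy of partner A at B3LYP-D3(BJ)/def2-SVP in the gas phase, 20.2 kcal/mol, is larger than that of partner B, 5.8 kcal/mol. Set against the attraction between the bent partners, the 20.2 kcal/mol of electronic energy to distort partner A, the 5.8 kcal/mol of electronic energy to distort partner B and the electronic interaction energy of -15.1 kcal/mol between them add up to the barrier of 10.9 kcal/mol in electronic energy above the separated molecules at B3LYP-D3(BJ)/def2-SVP in the gas phase.

Where does the step end? The two molecules become the ring with a reaction energy that comes to -53.3 kcal/mol between the separate, relaxed molecules of the two sides, in electronic energy at ωB97M-V/def2-TZVP//B3LYP-D3(BJ)/def2-SVP in the gas phase.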